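`C/[CH:8]=[O+:7]\[C-:3](C)O.O[CH3:4]`

Let us start with the bonds. C3-H4 forms, C8-C4 forms, and C4-H4 breaks. All of it happens in a single step between `C/[CH:8]=[O+:7]\[C-:3](C)O` and `O[CH3:4]`, giving `C[CH:8]([O:7][CH:3](C)O)[CH2:4]O`.

We read the drawing slowly. In the ylide, O7 carries the formal positive charge and C3 the formal negative one. C3 also bears a methyl group and a hydroxyl group; C8 bears a methyl group and one hydrogen. Methanol brings its carbon, C4, and one of the hydrogens on it, H4. The hydrogen ends up on C3 and the hydroxymethyl remainder ends up on C8. As drawn, C8-O7 drops to a single bond, and both formal charges are gone in the product.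

Now we need an energy, and with it a convention: energies are given in electronic energy at B3LYP-D3(BJ)/def2-SVP in the gas phase, unless something else is named, and a barrier is counted from the separated molecules. The saddle point and the minima beside it were optimised at B3LYP-D3(BJ)/def2-SVP, and every other level is a single point on those structures.

How high does the saddle point lie above the two free molecules? At the geometry's own level we have a 15.1 kcal/mol barrier in electronic energy above the separated molecules at B3LYP-D3(BJ)/def2-SVP in the gas phase.

What do the other two levels make of the same structures? The single points yield a 21.0 kcal/mol barrier in electronic energy above the separated molecules at M06-2X/def2-TZVP//B3LYP-D3(BJ)/def2-SVP in the gas phase. Against the geometry's own level, in electronic energy in the gas phase, the change from B3LYP-D3(BJ)/def2-SVP to M06-2X/def2-TZVP//B3LYP-D3(BJ)/def2-SVP raises the barrier, counted from the separated molecules, by 5.9 kcal/mol.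

And the remaining one? Here the calculation finds a 20.1 kcal/mol barrier in electronic energy above the separated molecules at ωB97M-V/def2-TZVP//B3LYP-D3(BJ)/def2-SVP in the gas phase. Set against our starting number, in electronic energy in the gas phase, the change from B3LYP-D3(BJ)/def2-SVP to ωB97M-V/def2-TZVP//B3LYP-D3(BJ)/def2-SVP raises the barrier, counted from the separated molecules, by 5.0 kcal/mol.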